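Bonds to make and break, read off the labels in `O=C[C:5](/[CH:2]=[CH:9]\[CH:8]=[CH2:7])=[O:3]>>O=C[C:5]1=[CH:2][CH:9]=[CH:8][CH2:7][O:3]1`. The step drawn here, read from left to right, is a 6 pi electrocyclic ring closure.

What has to be made: C7-O3 forms, and that is the one new bond of the step. No bond between two atoms is lost outright. Everything else is a change of bond order along the chain: C5-O3 drops to a single bond, C2-C5 rises to a double bond, C9-C2 drops to a single bond, C8-C9 rises to a double bond, and C7-C8 drops to a single bond.

Now the reactant as drawn. It is an open chain. C5 is a ketone carbon: it carries O3 as its carbonyl oxygen, a formyl group, and C2. From C2 four carbons run on, C2, C9, C8 and C7, with a double bond between C2 and C9, a single bond from C9 to C8, and a double bond between C8 and C7. The reacting atoms therefore run O3, C5, C2, C9, C8, C7: three double bonds alternating with two single bonds. C2, C9 and C8 each bear one hydrogen, and C7 is a methylene end with two. Across the double bond between C2 and C9, C5 and C8 are drawn cis. The formyl group on C5 stays as drawn on both sides of the arrow.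

The product is a six-membered ring with one oxygen in it. O3 is now an ether oxygen bonded to C5 and C7, C7 is a ring methylene, and C5 bears the formyl group on a ring double bond.

On geometries from B3LYP-D3(BJ)/def2-SVP throughout: electronic energies in the gas phase, with barriers from the reactant at its lowest located minimum. At B3LYP-D3(BJ)/def2-SVP this step's barrier is 19.2 kcal/mol, at ωB97M-V/def2-TZVP 20.6 kcal/mol: a move by +1.4 kcal/mol. The 171 steps of its class computed alike show +1.8 kcal/mol in the median for that change, eight of ten between +1.0 kcal/mol and +3.1 kcal/mol: this step lies inside that span. For a next step of this class computed alike: add the class's median to the barrier at B3LYP-D3(BJ)/def2-SVP and allow for 1.3 kcal/mol: in eight of ten or more of these steps the sum lay that near the barrier at ωB97M-V/def2-TZVP. This step's own sum, 21.0 kcal/mol, misses its barrier at ωB97M-V/def2-TZVP by 0.4 kcal/mol: within the allowance; without the median added the miss is 1.4 kcal/mol; this step is one of the 171 steps counted.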